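In the step `C1C2([CH2:9]CN(C)C1)C(=O)N(CC2)Cc1ccccc1.C1(=O)[N:7]([O:3])C(=O)c2ccccc12>>[C@]12(CCN(Cc3ccccc3)C2=O)CCN(C[CH:9]1)C.[OH:3][N:7]1C(c2ccccc2C1=O)=O`, how high is the barrier, and how long are C9-H9 and H9-O3 at the saddle?

The forecaster reasoned at sight of the structures that the oxygen-centred phthalimide oxyl should pull H9 from C9 and leave a carbon radical. It reasoned that C9 was a secondary ring carbon beta to the amine nitrogen, so the developing radical should gain no lone-pair stabilisation. The amine's inductive pull and the lactam carbonyl should slightly deactivate this position toward an electrophilic oxyl radical. The forecaster reasoned that the carbon-hydrogen bond broken would be stronger than the oxygen-hydrogen bond formed, so the step should be endothermic. It expected a late transition state, with C9-H9 stretched well beyond its normal length and H9-O3 short. The forecaster reasoned that the electronic barrier would be the intrinsic barrier of this type of transfer plus a good share of the endothermicity. Loss of zero-point energy in the stretching mode should lower that figure. The forecaster assumed a small entropy penalty for a barrier counted from the partners in contact, though some soft modes should tighten. The forecaster judged the site not hydridic, so polar stabilisation should be limited. The forecaster saw the structures, the bonds that change, the method and what was asked, but no number.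

The reaction is a hydrogen atom transfer to the phthalimide N-oxyl radical.

A neural network potential named OrbMol v2 provided both geometries and energies. The potential was trained to match ωB97M-V/def2-TZVPD. A small network trained on like steps at the potential's target DFT level corrected the electronic energies. Throughout, the zero is the complex of both partners, with gas-phase free energy (low modes after Grimme, at 298 K and 1 atm).

The substrate is a six-membered ring with a methylated nitrogen, joined at a spiro carbon to a five-membered lactam that bears a benzyl group on its nitrogen. The bond that breaks is C9-H9, and the bond that forms is H9-O3.

The substrate carries C9-H9 at 1.09 Å at the reactant end. The saddle point shows C9-H9 of length 1.35 Å. The guess of 1.33 Å for C9-H9 lay 0.02 Å too short.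

On the oxygen side, the product `O=C1[N:7]([OH:3])C(=O)c2ccccc21` has H9-O3 measuring 0.99 Å at the end of the path. The optimised transition state has H9-O3 measuring 1.19 Å. The forecast of 1.20 Å for H9-O3 turned out 0.01 Å too long.

The N7-O3 bond of the partner measures N7-O3 at 1.25 Å at the start of the path, N7-O3 at 1.33 Å at the saddle point and N7-O3 at 1.36 Å at the end of the path.

Now the energies. The step carries a 7.1 kcal/mol reaction energy, from start to end of the path, with the products still together as one complex. For the height of the transition state, the calculation arrives at a 21.8 kcal/mol barrier. The blind forecast of 17.0 kcal/mol for the barrier ended up 4.8 kcal/mol too low. The barrier is counted from one arrangement and conformer of the partners, and a lower one is not ruled out. The drawing leaves out a hydrogen bond from the former H9 to a carbonyl oxygen (three bonds from C9), present at the end. The correction enters the electronic energy only, and the thermal terms are the potential's own.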